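`COC(=O)[C@@:8]12[C@@H](C(F)(F)C(F)(F)F)C[C@@H:1]([CH:5]=[CH:6]1)[O:2][C:9]2=O`

I start with what sits where. C8 carries the ester group. C8 is also bonded to C6, to the lactone carbon C9, and to a ring carbon that bears a pentafluoroethyl group. C1 carries the lactone oxygen O2 and is bonded to C5. C1 also holds a methylene group, and that methylene leads to the carbon with the pentafluoroethyl group. C5 and C6 share the ring double bond. The carbocycle of the reactant is a six-membered ring. So O2 and C9 make a bridge between C1 and C8.

Here is the step: `COC(=O)[C@@:8]12[C@@H](C(F)(F)C(F)(F)F)C[C@@H:1]([CH:5]=[CH:6]1)[O:2][C:9]2=O>>COC(=O)[C:8]1=[CH:6][CH:5]=[CH:1]C[C@@H]1C(F)(F)C(F)(F)F.O=[C:9]=[O:2]`.

The step drawn here, read from left to right, is a retro-Diels-Alder loss of carbon dioxide from the bicyclic adduct of a 2-pyrone and an alkene.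

I commit to what the drawing demands. C8-C9 breaks. C1-O2 breaks. O2-C9 rises to a double bond, and O2 and C9 leave as carbon dioxide. In the ring, C8-C6 rises to a double bond, C5-C1 rises to a double bond, and C6-C5 drops to a single bond.

What should I expect from these structures? The forecaster reasoned that losing so stable a small molecule and gaining conjugation would make the step strongly exothermic. The forecaster concluded that the transition state would be early. The forecaster argued that the allylic carbon-oxygen bond C1-O2 would lengthen readily. The forecaster thought that quaternary C8 would resist flattening. It concluded that C1-O2 would run ahead and that C8-C9 would catch up later. The forecaster pictured a single stage with one transition state and no intermediate. The forecaster reasoned that the stable departing molecule and the conjugated new diene would keep the barrier down.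

Now I walk the path. Barriers are counted from the minimum at the reactant end of the path; unless something else is named they are given in electronic energy, in the gas phase, at B3LYP-D3(BJ)/def2-SVP. Bond orders are Wiberg bond orders in the IAO basis.

I look at C8-C9 and C1-O2 on the climb. 27% into the stretch of the path in which the bonds change, the electronic energy at B3LYP-D3(BJ)/def2-SVP in the gas phase stands at 20.9 kcal/mol above the minimum at the reactant end of the path; C8-C9 is 1.70 Å long (bond order 0.76), C1-O2 is 1.88 Å long (0.59).

Where does the transition state lie? The transition state comes at 49% of the stretch of the path in which the bonds change. The blind forecast that the transition state would be early does not hold: the two breaking bonds have made 54% of their change in bond order at the transition state, on average: by that measure (under 40% early, over 60% late) it is central; where it lies on the way, in per cent of the stretch, is another measure.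

How high is the barrier? The calculation finds a barrier in electronic energy above the minimum at the reactant end of the path at ωB97M-V/def2-TZVP//B3LYP-D3(BJ)/def2-SVP in the gas phase that comes to 34.4 kcal/mol. Beside it stands a barrier in electronic energy above the minimum at the reactant end of the path at B3LYP-D3(BJ)/def2-SVP in the gas phase that comes to 27.7 kcal/mol. The blind forecast of 30.0 kcal/mol for the barrier in electronic energy above the minimum at the reactant end of the path at B3LYP-D3(BJ)/def2-SVP in the gas phase was 2.3 kcal/mol too high.

Which bond moves sooner, C1-O2 or C8-C9? C1-O2 reaches half of its change at 39% of the stretch of the path in which the bonds change, and C8-C9 reaches half of its change at 53% of that stretch. At the transition state, C8-C9 is less advanced than C1-O2. As for the sequence, the blind forecast that C1-O2 would change before C8-C9 along the path has the numbers leaning for it: they put C1-O2 ahead, though not by enough on every measure for a firm call.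

The forecast that the path would run in one stage holds: along the path the bonds change in one stage.

I check C8-C9 and C1-O2 once more. 97% into the stretch of the path in which the bonds change, the electronic energy at B3LYP-D3(BJ)/def2-SVP in the gas phase stands at 6.5 kcal/mol above the minimum at the reactant end of the path; C8-C9 is 2.43 Å long (bond order 0.07), C1-O2 is 2.38 Å long (0.03).

The point at 97% of that stretch is not the path's end: its energy stands 23.8 kcal/mol above the minimum at the product end of the path.

The step comes with a -17.3 kcal/mol reaction energy in electronic energy between the minima at the two ends of the path at B3LYP-D3(BJ)/def2-SVP in the gas phase.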